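`O=[c:3]1[o:4][n:8][c:7](-[c:5]2cccc(OC(F)(F)F)c2)[o:6]1`

Start with what sits on the reacting atoms. C3 carries an exocyclic carbonyl oxygen and stands between the ring oxygens O4 and O6. N8 is bonded to O4 and to C7. C7 is bonded to O6 and carries the aryl group through C5, and that aryl ring has a trifluoromethoxy group meta to C5. The heterocycle as drawn has five members.

Here is the step as drawn: `O=[c:3]1[o:4][n:8][c:7](-[c:5]2cccc(OC(F)(F)F)c2)[o:6]1>>O=[C:3]=[O:4].FC(F)(F)Oc1ccc[c:5]([N:8]=[C:7]=[O:6])c1`. As drawn, from left to right, this step is a loss of carbon dioxide from a dioxazolone to an isocyanate (the Lossen type). Compare the two sides and you can read off the bond changes. C5-N8 forms, and C5-C7, N8-O4 and C3-O6 break. So the aryl group moves from C7 to N8, and C3 leaves with O4 and its carbonyl oxygen.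

What would you forecast from these structures alone? The forecaster reasoned that N8-O4 was the weakest link in the ring, and, mistakenly, that its breaking would place lone-pair density on N8 to pull the aryl group across (in fact the aryl group migrates with its own electron pair to a nitrogen left electron-poor). It expected N8-O4 to stretch ahead of C3-O6, which should lengthen as the carbon dioxide fragment flattened out. The forecaster pictured a path in two stages through one saddle, with the aryl group crossing only once N8 had become electron-deficient. The forecaster reasoned that so strongly downhill a fragmentation would have an early transition state. The forecaster judged that the ring cleavage would set the barrier, by comparison with other ring openings driven by nitrogen-oxygen scission.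

Now follow the path from the reactant end. The level is B3LYP-D3(BJ)/def2-SVP in the gas phase and the energies are given in electronic energy, unless something else is named; a barrier is counted from the minimum at the reactant end of the path. By bond order is meant the Wiberg bond order in the IAO basis. Keep your eye on C3-O6 and N8-O4: 26% into the stretch of the path in which the bonds change, the electronic energy at B3LYP-D3(BJ)/def2-SVP in the gas phase stands at 38.4 kcal/mol above the minimum at the reactant end of the path; C5-N8 is 2.27 Å long (bond order 0.06), C5-C7 is 1.51 Å long (0.92), N8-O4 is 1.74 Å long (0.61), C3-O6 is 1.99 Å long (0.34).

Where does the transition state lie? The transition state lies at 37% of the stretch of the path in which the bonds change. The blind forecast that the transition state would be early does not hold: judged by how far the bond changes have come, the transition state is central.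

How high is this saddle? The calculation comes to a barrier in electronic energy above the minimum at the reactant end of the path at B3LYP-D3(BJ)/def2-SVP in the gas phase that comes to 42.5 kcal/mol. Beside it stands a barrier in electronic energy above the minimum at the reactant end of the path at ωB97M-V/def2-TZVP//B3LYP-D3(BJ)/def2-SVP in the gas phase that comes to 45.1 kcal/mol. On the height of the barrier, the blind forecast of 31.0 kcal/mol for the barrier in electronic energy above the minimum at the reactant end of the path at B3LYP-D3(BJ)/def2-SVP in the gas phase was 11.5 kcal/mol too low.

Do the bonds change together or one after the other? Along the path C3-O6 changes before C5-C7, and along the path C5-N8 lags behind N8-O4. The blind forecast that the path would run in two stages does not hold: along the path the bonds change in one stage. For the pair N8-O4 and C3-O6, the forecast that N8-O4 would change before C3-O6 along the path has the numbers leaning against it: they put C3-O6 ahead, though not by enough on every measure for a firm call.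

Now look at C5-N8 and C5-C7: 75% into the stretch of the path in which the bonds change, the electronic energy at B3LYP-D3(BJ)/def2-SVP in the gas phase stands at 9.3 kcal/mol above the minimum at the reactant end of the path; C5-N8 is 1.62 Å long (bond order 0.74), C5-C7 is 1.77 Å long (0.31), N8-O4 is 2.51 Å long (0.01), C3-O6 is 2.51 Å long (0.02). At 75% of that stretch the path is not yet at its end: the energy there lies 56.0 kcal/mol above the minimum at the product end of the path. The calculation gives a reaction energy of -46.7 kcal/mol in electronic energy between the minima at the two ends of the path at B3LYP-D3(BJ)/def2-SVP in the gas phase.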